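The forecaster had before it only the two drawn structures, the bonds that change, and the question of barrier and geometry; no energy, length or bond order of the path was available to it. The reactant is `CC1(O)C[CH2:1][CH2:8][N:7]1N`, a saturated five-membered ring that holds one nitrogen atom, N7. An amino group stands on N7, and the ring carbon next to N7 on the other side bears a methyl and a hydroxyl group. With labels the step reads `CC1(O)C[CH2:1][CH2:8][N:7]1N>>[H]/[C-:8]=[N+:7](\N)C(C)(O)C[CH3:1]`. Within the ring, C8 is bonded to N7, to C1 and to H8. In the step C8-C1 breaks, so the ring opens. C8-H8 breaks as well, and C1-H8 forms, which turns C1 into the methyl end of an ethyl chain. In the product `[H]/[C-:8]=[N+:7](\N)C(C)(O)C[CH3:1]` C8 keeps one hydrogen atom and its bond to N7, drawn there as a double bond with a formal negative charge on C8 and a formal positive charge on N7.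

From these structures the forecaster reasoned that the product would lie high in energy, since it pictured C8 as a divalent carbon supported mainly by the lone pair of N7. It reasoned further that two bonds would be given up for one new bond to hydrogen and a partial gain between C8 and N7. The forecaster pictured the hydrogen as bridging two carbons that are directly bonded while that very bond lengthens, and it judged this three-centre arrangement to be geometrically and electronically poor. It expected no cyclic array of six electrons to ease the shift. The methyl and hydroxyl groups were thought to be spectators. Support from N7 was expected to arrive only toward the end of the path. The forecaster concluded that the barrier should stand above the reaction energy, and that the transition state should be late. The ring bond was accordingly expected to be stretched at the saddle point, and the old bond to hydrogen was expected to be lengthened too.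

The geometry comes first. In the optimised reactant the ring bond appears as a C8-C1 distance of 1.56 Å at the reactant end of the path, and at the saddle point the same pair of atoms shows a C8-C1 distance of 2.50 Å at the transition state. On this separation, the forecast of 2.10 Å for C8-C1 was 0.40 Å too short. The hydrogen starts from a C8-H8 distance of 1.10 Å at the reactant end of the path. The saddle point has a C8-H8 distance of 1.21 Å at the transition state. The forecast of 1.40 Å for C8-H8 was 0.19 Å too long. The contact of the hydrogen with its new partner can be set beside this: C1-H8 at the transition state, 1.55 Å, is longer than C8-H8, 1.21 Å. The three atoms C8, C1 and H8 form a ring at the transition state, while C8-N7 lies outside it.

Distances alone leave open how far each bond has changed, and for that a convention is needed: by bond order is meant the Wiberg bond order in the IAO basis, by charge the IAO charge, at B3LYP-D3(BJ)/def2-SVP. For the ring bond, C8-C1 has made 58% of its change in bond order at the transition state. For the two bonds to hydrogen, C8-H8 has made 30% of its change in bond order, and C1-H8 has made 29% of its change in bond order. The bond outside the three-membered arrangement is found as C8-N7 with a bond order of 1.42. Over the set, the three forming and breaking bonds have made 39% of their change in bond order on average. Regarding the place of the saddle point on the path, the blind forecast that the transition state would be late does not hold: the saddle point is early. Judged by the C8-N7 bond order there, support from N7 also arrives earlier than the forecaster expected.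

The charges of the two carbon atoms can be followed in the same scheme. The computed values are C8 with a charge of -0.15 e at the reactant end of the path and C8 with a charge of -0.27 e at the transition state. The other carbon atom appears as C1 with a charge of -0.27 e at the reactant end of the path and as C1 with a charge of -0.43 e at the transition state.

There remains the energy, and its convention is stated once: unless something else is named, an energy here is an electronic energy at ωB97M-V/def2-TZVP on geometries from B3LYP-D3(BJ)/def2-SVP in the gas phase, and a barrier is counted from the minimum at the reactant end of the path. Between the two ends the calculation finds a 43.1 kcal/mol reaction energy in electronic energy between the minima at the two ends of the path at ωB97M-V/def2-TZVP//B3LYP-D3(BJ)/def2-SVP in the gas phase. The climb to the saddle point comes out as a barrier of 76.1 kcal/mol in electronic energy above the minimum at the reactant end of the path at ωB97M-V/def2-TZVP//B3LYP-D3(BJ)/def2-SVP in the gas phase. Against that number, the blind forecast of 78.0 kcal/mol for the barrier in electronic energy above the minimum at the reactant end of the path at ωB97M-V/def2-TZVP//B3LYP-D3(BJ)/def2-SVP in the gas phase was 1.9 kcal/mol too high, which counts as a hit.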